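What the forecaster could see: the two structures, the bonds that change, the level, the medium and the question asked. What it could not see: any number from the calculation. The step as drawn is `C[C:4]1([C:8]#N)[O:2][CH:3]1[N:6]=[C:9]=N>>[H]/N=[C:9]([C:8]#N)\[N:6]=[CH:3]/[C:4](C)=[O:2]`.

Reading the left side first. There is a three-membered ring of C3, C4 and O2. C4 carries a methyl group and the cyano group, attached through C8. C3 carries N6, which starts a cumulated chain running through C9 to a terminal nitrogen. On the right the cyano group stands on C9, C4 is the carbon of a methyl ketone, and C3 is doubly bonded to N6. So C9-C8 forms, and both C4-C8 and C3-O2 break. C4-O2 rises to a double bond, C3-N6 rises to a double bond, and C9-N6 drops to a single bond. Walk round the atoms: C8 links to C4, C4 to O2, O2 to C3, C3 to N6, N6 to C9, and the new bond from C9 to C8 closes the loop. At the transition state the reacting atoms form a ring of six atoms.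

Now the forecaster's reasoning. The forecaster pictured C8 swinging from C4 across to C9 over a short tether. It expected the ring to open in phase with that motion. The forecaster thought C4 would take on oxocarbenium character as the cyano group loosened. The forecaster judged that C9 would bond partly to C8 before the old bond was gone. It expected a polar transition structure with poor stabilisation and a bridging cyano unit. It reasoned that this awkward motion would set the barrier despite the large exothermicity. The forecaster reasoned that bond breaking and bond making would be coupled. The migrating group should then stand roughly midway between its two partners. That would mean a central transition state with both partial bonds long. C4-C8 was expected to be slightly shorter than C9-C8. The forecaster argued that the leaving carbon would still be held more tightly than the incoming one.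

Height of the step comes next. Unless something else is named, an energy here is an electronic energy at ωB97M-V/def2-TZVP on geometries from B3LYP-D3(BJ)/def2-SVP in the gas phase, and a barrier is counted from the minimum at the reactant end of the path. The calculation gives a barrier in electronic energy above the minimum at the reactant end of the path at ωB97M-V/def2-TZVP//B3LYP-D3(BJ)/def2-SVP in the gas phase that comes to 58.1 kcal/mol. The blind forecast of 39.0 kcal/mol for the barrier in electronic energy above the minimum at the reactant end of the path at ωB97M-V/def2-TZVP//B3LYP-D3(BJ)/def2-SVP in the gas phase came out 19.1 kcal/mol too low. Across the whole step the computed result is a reaction energy in electronic energy between the minima at the two ends of the path at ωB97M-V/def2-TZVP//B3LYP-D3(BJ)/def2-SVP in the gas phase that comes to -8.2 kcal/mol.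

On to the saddle point itself, which has a single imaginary frequency of 644i cm-1. For the shape of the route, the path has a single stage. Which motions carry that mode? Of the stretching of the three forming and breaking bonds in the imaginary mode, C9-C8 makes up 64%. Of the stretching of the three forming and breaking bonds in the imaginary mode, C4-C8 makes up 28%. Of the stretching of the three forming and breaking bonds in the imaginary mode, C3-O2 makes up 8%.

Distances now. For the new bond the optimised structures have a C9-C8 distance of 1.46 Å at the product end of the path and a C9-C8 distance of 2.05 Å at the transition state. The forecast of 2.20 Å for C9-C8 came out 0.15 Å too long, which counts as a hit. On the C4 side of the cyano group the calculation has a C4-C8 distance of 1.46 Å at the reactant end of the path, then a C4-C8 distance of 1.71 Å at the transition state. The forecast of 2.05 Å for C4-C8 came out 0.34 Å too long. The ring bond to oxygen has a C3-O2 distance of 1.41 Å at the reactant end of the path, then a C3-O2 distance of 2.08 Å at the transition state.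

How far has each bond come? By bond order is meant the Wiberg bond order in the IAO basis, by charge the IAO charge, at B3LYP-D3(BJ)/def2-SVP. The cyano carbon's two contacts show a C9-C8 bond order of 0.33 at the transition state and a C4-C8 bond order of 0.66. The bonds that change order show a C4-O2 bond order of 1.31, a C3-N6 bond order of 1.58 and a C9-N6 bond order of 1.40. The bond order of C4-C8 at the transition state, 0.66, is larger than that of C3-O2, 0.29. C9-C8 has made 32% of its change in bond order at the transition state. C4-C8 has made 36% of its change in bond order. C3-O2 has made 73% of its change in bond order. C3-O2 is further along than C4-C8 at the transition state. Along the path C3-O2 changes before C9-C8. The ring opening thus runs ahead of the cyano group's motion, against the forecaster's guess that the two would be in phase. The three bonds taken as a set have a synchronicity of 0.72 at the transition state. On average the three forming and breaking bonds stand at 47% of their change in bond order at the transition state. The blind forecast that the transition state would be central holds: the transition state is central.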